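The step as drawn is `C[N+:9]([CH-:2][C:3](C1CCCC1)=[CH2:5])=[CH2:1]>>C[N:9]1[CH:2]=[C:3](C2CCCC2)[CH2:5][CH2:1]1`. As drawn, from left to right, this step is a 1,5-electrocyclisation of a C-vinyl azomethine ylide.

A methyl group sits on N9, and a cyclopentyl group sits on C3. C1 and C5 are methylene ends, each bearing two hydrogens and no other group. In the reactant `[CH2:5]=[C:3]([CH-:2][N+:9](=[CH2:1])C)C1CCCC1`, an open chain, N9 carries a formal positive charge, and C2, which bears one hydrogen, carries a formal negative charge. This reactant has two drawn double bonds, N9-C1 and C3-C5. The atoms C1, N9, C2, C3 and C5 form a chain of five atoms, with the two methylene ends at its termini. The product `C[N:9]1[CH:2]=[C:3](C2CCCC2)[CH2:5][CH2:1]1` is one neutral molecule, a five-membered ring with one nitrogen atom and one double bond. The new bond on the product side is C1-C5, which joins the two methylene ends and closes the ring. No connection between atoms breaks as drawn; what is gone are two double bonds and the two formal charges. N9-C1 drops to a single bond, and C3-C5 drops to a single bond. C2-C3 rises to a double bond.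

Throughout this class one molecule becomes another; everything here is at B3LYP-D3(BJ)/def2-SVP in the gas phase, the geometries and harmonic frequencies too; each reaction energy is the difference between the reactant and the product, each at its lowest located minimum: what the product side has, less what the reactant side has. This step has an electronic reaction energy of -40.3 kcal/mol; with zero-point energy it stands at -38.4 kcal/mol: a correction of +1.9 kcal/mol. With the count of molecules unchanged no vibration is won from free motion or lost to it; each vibration holds zero-point energy even at absolute zero, and the correction comes from how stiff the vibrations are on either side. Over 14,077 computed steps of every class in which one molecule becomes another (up to 26 non-hydrogen atoms), 0.0 kcal/mol is the median correction, and from -0.9 kcal/mol to +1.8 kcal/mol lie four in five; so a step of no known class is estimated by its electronic reaction energy unchanged, with 1.8 kcal/mol as the margin. Among 124 counted steps of this class the median correction is +2.1 kcal/mol; +1.8 kcal/mol to +2.5 kcal/mol holds four in five; the step told here stands inside that range. Knowing the class sharpens the estimate: add 2.1 kcal/mol to the electronic reaction energy of a further step to reach the one with zero-point energy, margin 0.4 kcal/mol, as far as that range reaches from the median; both margins are on the correction between the two kinds of energy, neither on the level's own error. On this step the coarser rule adds nothing: -40.3 kcal/mol against -38.4 kcal/mol computed, 1.9 kcal/mol apart, outside the coarser rule's margin of 1.8 kcal/mol. By the class's rule the estimate is -40.3 kcal/mol plus 2.1 kcal/mol, or -38.2 kcal/mol: a gap of 0.2 kcal/mol to the computed -38.4 kcal/mol, inside that rule's margin of 0.4 kcal/mol; on this step the class's rule is the closer of the two.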